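`C[S@@+:1]([CH2-:6])[CH2:2][CH:9](C1CC1)C1CC1`

A: Start at the sulfur. S1 carries a formal positive charge and holds three carbons: a methyl group, the negatively charged methylene C6 and the methylene C2. C2 is joined to C9, and C9 bears two cyclopropyl rings and the hydrogen H9.

B: So a carbon with a formal negative charge and a tertiary hydrogen sit in one molecule, with S1 and C2 between them. Write out the change as drawn.

A: The drawing is `C[S@@+:1]([CH2-:6])[CH2:2][CH:9](C1CC1)C1CC1>>C[S:1][CH3:6].C1CC1[C:9](C1CC1)=[CH2:2]`. The starting ylide is `[CH2-][S@+](C)CC(C1CC1)C1CC1`, and its two products are the sulfide `CSC` and the alkene `C=C(C1CC1)C1CC1`.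

B: Count the bonds for me. What forms and what breaks?

A: One bond forms and two break. H9-C6 forms, H9-C9 breaks and C2-S1 breaks. C9-C2 rises to a double bond, and the cyclopropyl rings stay as they are drawn.

B: What class of step does that make it?

A: As drawn, from left to right, this step is an alpha',beta elimination of a free sulfonium ylide over five centres, the ylide carbon taking the beta hydrogen, giving an alkene and a sulfide.

B: Where do the structures come from?

A: The saddle point and the minima on both sides were optimised at B3LYP-D3(BJ)/def2-SVP. Every other level here is a single point on those structures.

B: Then two questions are open. How high is the barrier at the level of the geometry, and how far does that number differ from level to level?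

A: Read every energy as electronic energy at B3LYP-D3(BJ)/def2-SVP in the gas phase unless the sentence names something else, and every barrier as measured from the reactant at its lowest located minimum. Starting from `[CH2-][S@+](C)CC(C1CC1)C1CC1`, the calculation gives a 10.7 kcal/mol barrier in electronic energy above the reactant at its lowest located minimum at B3LYP-D3(BJ)/def2-SVP in the gas phase. For the whole step it has a reaction energy in electronic energy between the separate, relaxed molecules of the two sides at B3LYP-D3(BJ)/def2-SVP in the gas phase that comes to -32.2 kcal/mol.

B: Take B3LYP/def2-SVP next, on the same basis set.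

A: That single point yields a 12.5 kcal/mol barrier in electronic energy above the reactant at its lowest located minimum at B3LYP/def2-SVP//B3LYP-D3(BJ)/def2-SVP in the gas phase. Set against B3LYP-D3(BJ)/def2-SVP, B3LYP/def2-SVP//B3LYP-D3(BJ)/def2-SVP raises the barrier, counted from the reactant at its lowest located minimum, by 1.8 kcal/mol, both in electronic energy in the gas phase. The two sides of the step then stand at a reaction energy in electronic energy between the separate, relaxed molecules of the two sides at B3LYP/def2-SVP//B3LYP-D3(BJ)/def2-SVP in the gas phase that comes to -40.0 kcal/mol.

B: Now change the functional. What does ωB97X-D/def2-SVP say?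

A: Here the saddle point stands at a 14.4 kcal/mol barrier in electronic energy above the reactant at its lowest located minimum at ωB97X-D/def2-SVP//B3LYP-D3(BJ)/def2-SVP in the gas phase. Set against B3LYP-D3(BJ)/def2-SVP, ωB97X-D/def2-SVP//B3LYP-D3(BJ)/def2-SVP raises the barrier, counted from the reactant at its lowest located minimum, by 3.7 kcal/mol, both in electronic energy in the gas phase. For the two sides we have a reaction energy in electronic energy between the separate, relaxed molecules of the two sides at ωB97X-D/def2-SVP//B3LYP-D3(BJ)/def2-SVP in the gas phase that comes to -32.0 kcal/mol.

B: And the other basis set, ωB97X-D/6-311+G(d,p)?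

A: This single point brings a 15.2 kcal/mol barrier in electronic energy above the reactant at its lowest located minimum at ωB97X-D/6-311+G(d,p)//B3LYP-D3(BJ)/def2-SVP in the gas phase. Set against B3LYP-D3(BJ)/def2-SVP, ωB97X-D/6-311+G(d,p)//B3LYP-D3(BJ)/def2-SVP raises the barrier, counted from the reactant at its lowest located minimum, by 4.5 kcal/mol, both in electronic energy in the gas phase. The step as a whole carries a reaction energy in electronic energy between the separate, relaxed molecules of the two sides at ωB97X-D/6-311+G(d,p)//B3LYP-D3(BJ)/def2-SVP in the gas phase that comes to -33.6 kcal/mol.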